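As drawn, the diene `[CH2:4]=[CH:5][C:8](=[CH2:6])S(C)(=O)=O` carries a methylsulfonyl group on C8, one of its two inner carbons, while C5, the other inner carbon, bears only hydrogen. The two ends, C4 and C6, are unsubstituted methylene carbons. In the alkene partner `[CH2:9]=[CH:2]C=O` the formyl group sits on C2, and C9 is a plain methylene end. With the labels in place the step is `CS(=O)(=O)[C:8]([CH:5]=[CH2:4])=[CH2:6].O=C[CH:2]=[CH2:9]>>CS(=O)(=O)[C:8]1=[CH:5][CH2:4][C@H:2](C=O)[CH2:9][CH2:6]1`. Two new bonds join the partners: C4-C2 forms and C6-C9 forms. In the drawn structures C4-C5, C8-C6 and C2-C9 each drop to a single bond, and C5-C8 rises to a double bond. The product `CS(=O)(=O)[C:8]1=[CH:5][CH2:4][C@H:2](C=O)[CH2:9][CH2:6]1` is a cyclohexene with the sulfonyl group on a carbon of the ring's double bond and the formyl group on the ring carbon C2. At the saddle point the reacting atoms form a ring of six atoms; the diene is s-cis and the approach is exo.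

The case is of interest for one narrow point. The saddle point and the minima on both sides were optimised at B3LYP-D3(BJ)/def2-SVP, and every other level is a single point on those geometries. What is the barrier of this step at each of the levels applied to it? How far does each number stand from that of the geometry's own level, and in which direction? The convention comes before any energy: the level is B3LYP-D3(BJ)/def2-SVP in the gas phase and the energies are given in electronic energy, unless something else is named; a barrier is counted from the separated molecules.

For the barriers, with the saddle point and the minima on both sides kept as optimised at B3LYP-D3(BJ)/def2-SVP, the barrier in electronic energy above the separated molecules in the gas phase comes to 7.1 kcal/mol at B3LYP-D3(BJ)/def2-SVP, 6.8 kcal/mol at B3LYP-D3(BJ)/6-31G(d), 11.9 kcal/mol at M06-2X/6-311+G(d,p) and 5.1 kcal/mol at PBE0-D3(BJ)/def2-SVP.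

The reaction energies are taken in the same order of levels. At the geometry's own level the calculation gives a reaction energy of -48.7 kcal/mol in electronic energy between the separate, relaxed molecules of the two sides at B3LYP-D3(BJ)/def2-SVP in the gas phase. The second level yields a reaction energy of -48.4 kcal/mol in electronic energy between the separate, relaxed molecules of the two sides at B3LYP-D3(BJ)/6-31G(d)//B3LYP-D3(BJ)/def2-SVP in the gas phase. Next comes a reaction energy of -49.7 kcal/mol in electronic energy between the separate, relaxed molecules of the two sides at M06-2X/6-311+G(d,p)//B3LYP-D3(BJ)/def2-SVP in the gas phase. The fourth entry is a reaction energy of -59.6 kcal/mol in electronic energy between the separate, relaxed molecules of the two sides at PBE0-D3(BJ)/def2-SVP//B3LYP-D3(BJ)/def2-SVP in the gas phase.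

There remain the shifts of the barrier for this one saddle point. Set against B3LYP-D3(BJ)/def2-SVP, B3LYP-D3(BJ)/6-31G(d)//B3LYP-D3(BJ)/def2-SVP moves the barrier, counted from the separated molecules, by 0.3 kcal/mol, which counts as about the same, both in electronic energy in the gas phase. Set against B3LYP-D3(BJ)/def2-SVP, M06-2X/6-311+G(d,p)//B3LYP-D3(BJ)/def2-SVP raises the barrier, counted from the separated molecules, by 4.8 kcal/mol, both in electronic energy in the gas phase. Set against B3LYP-D3(BJ)/def2-SVP, PBE0-D3(BJ)/def2-SVP//B3LYP-D3(BJ)/def2-SVP lowers the barrier, counted from the separated molecules, by 2.0 kcal/mol, both in electronic energy in the gas phase.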